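`C[CH2:9]/[N+:1]([O-:8])=[N:7]\O`

The bond C9-N7 has to be made and the bond C9-N1 has to be broken in the rearrangement `C[CH2:9]/[N+:1]([O-:8])=[N:7]\O>>C[CH2:9][N:7](O)[N:1]=[O:8]`. C9 is the methylene carbon of the ethyl group, and this group stays intact as drawn. In the reactant it stands on N1, which carries a formal positive charge and holds the oxygen O8 with a formal negative charge. N1 is drawn with a double bond to N7, and N7 bears the hydroxyl group. In the product C9 stands on N7, which keeps the hydroxyl group, and no formal charges remain. N1 starts with three neighbours, C9, O8 and N7, and ends with two, O8 and N7, while N7 gains C9 as a third neighbour. The ethyl group therefore shifts between two neighbouring nitrogen atoms, N1-N7 drops to a single bond, and N1-O8 rises to a double bond. Reactant and product are isomers, so the structures alone leave the energy of the shift open, and with it the order of events at C9. Only the path from the reactant end to the product end can answer that.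

What follows is electronic energy at B3LYP-D3(BJ)/def2-SVP in the gas phase wherever nothing else is named, with each barrier counted from the minimum at the reactant end of the path. Bond orders are Wiberg bond orders in the IAO basis and charges are IAO charges. The distances to watch are those from C9 to N7 and to N1: at 3% of the stretch of the path in which the bonds change the electronic energy at B3LYP-D3(BJ)/def2-SVP in the gas phase is 34.1 kcal/mol above the minimum at the reactant end of the path, with C9-N7 at 2.47 Å (bond order 0.04), C9-N1 at 1.66 Å (0.80). Where does the transition state lie? The transition state lies at 43% of the stretch of the path in which the bonds change. How far have C9-N7 and C9-N1 come there? At 43% of the stretch of the path in which the bonds change the electronic energy at B3LYP-D3(BJ)/def2-SVP in the gas phase is 62.4 kcal/mol above the minimum at the reactant end of the path, with C9-N7 at 2.30 Å (bond order 0.28), C9-N1 at 2.06 Å (0.36). The climb comes out as a barrier of 62.4 kcal/mol in electronic energy above the minimum at the reactant end of the path at B3LYP-D3(BJ)/def2-SVP in the gas phase. Beside it stands a barrier of 63.4 kcal/mol in electronic energy above the minimum at the reactant end of the path at ωB97M-V/def2-TZVP//B3LYP-D3(BJ)/def2-SVP in the gas phase. Both bonds share C9. Do C9-N1 and C9-N7 change together or one after the other? Along the path C9-N7 lags behind C9-N1. C9-N1 is half changed at 36% of the stretch of the path in which the bonds change, and C9-N7 is half changed at 60% of that stretch. The path runs in one stage. Then C9 again, with its distances to N7 and N1: at 100% of the stretch of the path in which the bonds change the electronic energy at B3LYP-D3(BJ)/def2-SVP in the gas phase is 21.4 kcal/mol above the minimum at the reactant end of the path, with C9-N7 at 1.63 Å (bond order 0.85), C9-N1 at 2.34 Å (0.03). At 100% of that stretch the path is not yet at its end: the energy there lies 22.4 kcal/mol above the minimum at the product end of the path. The calculation gives a reaction energy of -1.0 kcal/mol in electronic energy between the minima at the two ends of the path at B3LYP-D3(BJ)/def2-SVP in the gas phase.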